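`C[C:9](=O)[O:8]/[C:2](C)=[CH:6]\[C:7](c1ccoc1)=[O:4]>>C[C:9](=O)[O:4]/[C:7](c1ccoc1)=[CH:6]\[C:2](C)=[O:8]`

`COC[C:7](=[O:4])/[CH:6]=[C:2](/C)[O:8][C:9](C)=O>>COC/[C:7]([O:4][C:9](C)=O)=[CH:6]/[C:2](C)=[O:8]`

Read from left to right, both reactions drawn here are of one class: each is a 1,5-shift of an acyl group between the two oxygens of an enol ester of a 1,3-dicarbonyl compound.

Same in both: the reacting skeleton. Each reactant is an enol acetate of a diketone. C2 carries a methyl group and the ester oxygen O8, and a double bond joins it to C6, which has one hydrogen. C6 is bonded to the ketone carbon C7, whose oxygen is O4. C9 is the acetyl carbon, bonded to O8 and keeping its own methyl group and carbonyl oxygen. In both reactions the acetyl group passes from O8 to O4: O4-C9 forms and O8-C9 breaks. Along the chain, C7-C6 rises to a double bond, C2-O8 rises to a double bond, O4-C7 drops to a single bond and C6-C2 drops to a single bond.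

The one change is the group on C7. As drawn, C7 itself neither forms nor breaks a bond; it sits next to O4, the atom that takes up the acetyl group. The 3-furyl member has a furan ring there, five-membered with one ring oxygen, joined through a ring carbon that is not adjacent to that oxygen. The methoxymethyl member has a methylene there, carrying a methoxy group. Each product is again an enol acetate: C7 carries the group, O4 and a double bond to C6, while C2 is a methyl ketone with O8 as its carbonyl oxygen.

Two barriers that lie 1.0 kcal/mol or less apart count as too close to call; each structure is optimised at B3LYP-D3(BJ)/def2-SVP, and the harmonic frequencies are computed on it at the same level; the level B3LYP-D3(BJ)/def2-SVP and the gas phase apply to every barrier here; for either member a barrier is the height above the reactant at its lowest located minimum; 298.15 K and 1 atm, ideal gas, are the conditions of the free energies. In electronic energy one finds a barrier of 12.1 kcal/mol for the 3-furyl member and of 13.3 kcal/mol for the methoxymethyl member, a gap of 1.2 kcal/mol with the 3-furyl member as the lower. The 3-furyl member comes to a barrier of 12.6 kcal/mol in free energy, the methoxymethyl member to one of 13.4 kcal/mol: 0.8 kcal/mol apart, and so too close to call. From electronic energy to free energy the 3-furyl member's barrier moves by +0.5 kcal/mol and the methoxymethyl member's by +0.1 kcal/mol; the methoxymethyl member's barrier less the 3-furyl member's makes a gap of +1.2 kcal/mol before the change and of +0.8 kcal/mol after, a move of 0.4 kcal/mol. With 311 pairs of 235 reactions of this class counted, 0.6 kcal/mol is the median size of a barrier's move and 0.4 kcal/mol that of a gap's; eight of ten gaps move by 0.7 kcal/mol or less; the order that is called in electronic energy, in 175 pairs, stands in free energy in 148, is turned round in none and is too close to call in 27; the count takes in this pair too. If a further pair of this class is in question, the gap in electronic energy carries over to free energy as it is, within 0.7 kcal/mol in eight cases of ten; a single barrier moves further, though by less than twice as much: 0.6 kcal/mol in the median against 0.4 kcal/mol; none of these numbers says how accurate the harmonic treatment is. Worked on this pair: a move of 0.4 kcal/mol, within the allowance of 0.7 kcal/mol; the order of the two is called in electronic energy and too close to call in free energy.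

How often such an estimate holds was counted on some computed cases of the class; for further cases it may hold less often.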